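Look at the reaction as drawn: `C[Si](C)(C)[C-:5]([CH:9]=[CH2:3])[N+:6](C)=[CH2:7]>>C[Si](C)(C)[C:5]1=[CH:9][CH2:3][CH2:7][N:6]1C`. The bond you have to make is C7-C3. Around it, C5-C9 rises to a double bond, N6-C7 drops to a single bond, and C9-C3 drops to a single bond. What do the atoms carry on the left? C5 bears the trimethylsilyl group and a formal negative charge, N6 bears a methyl group and a formal positive charge, and C7 and C3 are the two methylene ends. On the right stands a five-membered ring.

As drawn, from left to right, this step is a 1,5-electrocyclisation of a C-vinyl azomethine ylide.

So what do you need to ask? How high is the barrier of this step? When you say "the barrier", which kind of energy do you mean? And from which point do you count?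

You need a convention before any energy: barriers are counted from the reactant at its lowest located minimum; unless something else is named they are given in electronic energy, in the gas phase, at ωB97M-V/def2-TZVP//B3LYP-D3(BJ)/def2-SVP. The calculation finds a barrier of 8.5 kcal/mol in electronic energy above the reactant at its lowest located minimum at ωB97M-V/def2-TZVP//B3LYP-D3(BJ)/def2-SVP in the gas phase.

Now walk through the kinds of energy, one at a time. The saddle point stays the same throughout; what changes is the quantity you read off it. Zero-point energy is the first stop, and here you have a barrier of 7.7 kcal/mol in electronic energy with zero-point energy above the reactant at its lowest located minimum at ωB97M-V/def2-TZVP//B3LYP-D3(BJ)/def2-SVP in the gas phase. Going from electronic energy to electronic energy with zero-point energy at B3LYP-D3(BJ)/def2-SVP in the gas phase moves the barrier, counted from the reactant at its lowest located minimum, by 0.8 kcal/mol, which counts as about the same.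

What about enthalpy? The step shows a barrier of 7.3 kcal/mol in enthalpy above the reactant at its lowest located minimum at ωB97M-V/def2-TZVP//B3LYP-D3(BJ)/def2-SVP in the gas phase. Going from electronic energy to enthalpy at B3LYP-D3(BJ)/def2-SVP in the gas phase lowers the barrier, counted from the reactant at its lowest located minimum, by 1.2 kcal/mol.

And free energy? The harmonic treatment gives a barrier of 8.0 kcal/mol in free energy (harmonic, 1 atm) above the reactant at its lowest located minimum at ωB97M-V/def2-TZVP//B3LYP-D3(BJ)/def2-SVP in the gas phase.

Now the soft vibrations. The treatment of low modes after Grimme gives each vibration an entropy between that of a harmonic oscillator and that of a free rotor, the softer the vibration the closer to the rotor, while zero-point energy and enthalpy stay harmonic. With this treatment you reach a barrier of 7.9 kcal/mol in free energy (low modes after Grimme, 1 atm) above the reactant at its lowest located minimum at ωB97M-V/def2-TZVP//B3LYP-D3(BJ)/def2-SVP in the gas phase.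

Next comes the standard state. For the harmonic treatment you now read a barrier of 8.0 kcal/mol in free energy (harmonic, 1 M) above the reactant at its lowest located minimum at ωB97M-V/def2-TZVP//B3LYP-D3(BJ)/def2-SVP in the gas phase, and for the low modes you read a barrier of 7.9 kcal/mol in free energy (low modes after Grimme, 1 M) above the reactant at its lowest located minimum at ωB97M-V/def2-TZVP//B3LYP-D3(BJ)/def2-SVP in the gas phase.

From where do you count? This step has one molecule and no partner. The minimum at the reactant end of the path is a starting point of its own, and from it you have a barrier of 8.5 kcal/mol in electronic energy above the minimum at the reactant end of the path at ωB97M-V/def2-TZVP//B3LYP-D3(BJ)/def2-SVP in the gas phase.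

Where does the step lead? It leads to the ring `CN1CCC=C1[Si](C)(C)C`.

The step has a -47.3 kcal/mol reaction energy in electronic energy between the minima at the two ends of the path at ωB97M-V/def2-TZVP//B3LYP-D3(BJ)/def2-SVP in the gas phase.

The path also shows a -41.0 kcal/mol reaction energy in electronic energy between the minima at the two ends of the path at B3LYP-D3(BJ)/def2-SVP in the gas phase.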